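`C/[CH:9]=[C:8](/N)N[C:5](=O)[OH:1]`

Let us draw the ring in which the bonds change: four atoms, C5, C8, C9 and O1. The whole step is `C/[CH:9]=[C:8](/N)N[C:5](=O)[OH:1]>>C[C@@H:9]([OH:1])[C@:8]1(N)N[C:5]1=O`. In the reactant `C/[CH:9]=[C:8](/N)N[C:5](=O)[OH:1]`, C5 is the carbonyl carbon of a carbamic acid group and carries the hydroxyl oxygen O1. A nitrogen links C5 to C8. C8 also bears an amino group and is drawn with a double bond to C9, which carries a methyl group and a hydrogen.

In the product `C[C@@H:9]([OH:1])[C@:8]1(N)N[C:5]1=O`, the hydroxyl group stands on C9, and C5, C8 and the linking nitrogen make a three-membered ring with the carbonyl group still on C5. So we read off the changes. C5-C8 forms, and C9-O1 forms. C5-O1 breaks. C8-C9 drops to a single bond. The hydroxyl group keeps its hydrogen in both drawings.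

What do we want to know about the saddle point? How close is O1 to each of its two carbon partners, and how close are the two carbons that close the small ring? For the three distances the calculation gives lengths of 1.58 Å for C5-C8 and 1.91 Å for C9-O1 and 1.63 Å for C5-O1 at the transition state.

Distances of different kinds of bond are awkward to set against each other, and we turn to bond orders; charges are IAO charges and bond orders are Wiberg bond orders in the IAO basis, at B3LYP-D3(BJ)/def2-SVP on the data set's geometries. How far has each bond come? For the ring-closing bond the calculation finds that C5-C8 has made 75% of its change in bond order at the transition state. For the two bonds to oxygen it finds that C9-O1 has made 44% of its change in bond order, and C5-O1 has made 43% of its change in bond order. Which of the new bonds has come further? By these numbers C5-C8 is further along than C9-O1 at the transition state. And the handover of oxygen between its two carbons? There C9-O1 and C5-O1 are about equally far along at the transition state. What is left of the double bond? The calculation gives a C8-C9 bond order of 1.14 at the transition state. Does the saddle point look like one side or the other? By the computed bond orders, the three forming and breaking bonds have made 54% of their change in bond order on average, and the transition state is central.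

Now we need energies, and a convention for them: what follows is electronic energy at B3LYP-D3/TZVP in the gas phase wherever nothing else is named, with each barrier counted from the reactant as the data set optimised it on its own. The energies are the RGD1 data set's own, at B3LYP-D3/TZVP; the set assigned the saddle point to this reaction with a trained classifier and reports no path followed from it at a DFT level; bond orders and charges are ours, at B3LYP-D3(BJ)/def2-SVP on the data set's geometries. How high is the climb? The calculation gives a 98.7 kcal/mol barrier in electronic energy at B3LYP-D3/TZVP in the gas phase (above the reactant as the data set optimised it on its own). How do the two sides compare? It gives a reaction energy of 49.7 kcal/mol in electronic energy at B3LYP-D3/TZVP in the gas phase (between the molecules of the two sides, each as the data set optimised it on its own). And for the way back it gives a reverse barrier of 49.0 kcal/mol in electronic energy at B3LYP-D3/TZVP in the gas phase (above the product as the data set optimised it on its own).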